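Take the ring of six atoms in which the bonds change, and read it off the reaction: `Cl[C:2]([CH:3]=[CH2:5])=[CH2:8].C[CH:7]=[S:6]>>C[C@@H:7]1[CH2:8][C:2](Cl)=[CH:3][CH2:5][S:6]1`. Going round it, you pass C8, C2, C3, C5, S6 and C7. The chlorine stays on C2, and the methyl group stays on C7. The transition state is exo, with the methyl group as the reference. C8-C7 forms and C5-S6 forms, so two new bonds close the ring. C7-S6 drops to a single bond, C8-C2 drops to a single bond, C3-C5 drops to a single bond, and C2-C3 rises to a double bond. The step drawn here, read from left to right, is a hetero-Diels-Alder reaction of a diene with a thiocarbonyl compound.

How high is the barrier? And which barrier do you mean, when one saddle point can be quoted as several numbers? What follows is electronic energy at ωB97M-V/def2-TZVP on geometries from B3LYP-D3(BJ)/def2-SVP in the gas phase, with each barrier counted from the separated molecules, wherever nothing else is named. On that footing the step has a barrier of 10.9 kcal/mol in electronic energy above the separated molecules at ωB97M-V/def2-TZVP//B3LYP-D3(BJ)/def2-SVP in the gas phase.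

What does the next kind of energy do? Zero-point energy is the vibrational energy that a molecule keeps even at absolute zero. With it included, the step shows a barrier of 12.6 kcal/mol in electronic energy with zero-point energy above the separated molecules at ωB97M-V/def2-TZVP//B3LYP-D3(BJ)/def2-SVP in the gas phase. Going from electronic energy to electronic energy with zero-point energy at B3LYP-D3(BJ)/def2-SVP in the gas phase raises the barrier, counted from the separated molecules, by 1.7 kcal/mol. Enthalpy comes next, and there you read a barrier of 11.9 kcal/mol in enthalpy above the separated molecules at ωB97M-V/def2-TZVP//B3LYP-D3(BJ)/def2-SVP in the gas phase. On to free energy, where the step shows a barrier of 25.2 kcal/mol in free energy (harmonic, 1 atm) above the separated molecules at ωB97M-V/def2-TZVP//B3LYP-D3(BJ)/def2-SVP in the gas phase. Going from electronic energy to free energy (harmonic, 1 atm) at B3LYP-D3(BJ)/def2-SVP in the gas phase raises the barrier, counted from the separated molecules, by 14.3 kcal/mol. Change the treatment of the low modes and you read a barrier of 25.6 kcal/mol in free energy (low modes after Grimme, 1 atm) above the separated molecules at ωB97M-V/def2-TZVP//B3LYP-D3(BJ)/def2-SVP in the gas phase. Then change the standard state, and the harmonic treatment gives a barrier of 23.3 kcal/mol in free energy (harmonic, 1 M) above the separated molecules at ωB97M-V/def2-TZVP//B3LYP-D3(BJ)/def2-SVP in the gas phase. The low-mode treatment gives a barrier of 23.7 kcal/mol in free energy (low modes after Grimme, 1 M) above the separated molecules at ωB97M-V/def2-TZVP//B3LYP-D3(BJ)/def2-SVP in the gas phase. Going from electronic energy to free energy (low modes after Grimme, 1 M) at B3LYP-D3(BJ)/def2-SVP in the gas phase raises the barrier, counted from the separated molecules, by 12.8 kcal/mol.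

Now go back to electronic energy, hold the geometries fixed and change the level. On the geometries optimised at B3LYP-D3(BJ)/def2-SVP, the saddle point's and those of the minima on both sides, the barrier in electronic energy above the separated molecules in the gas phase comes to 4.9 kcal/mol at B3LYP-D3(BJ)/def2-SVP, 7.6 kcal/mol at M06-2X/6-31G(d), 9.9 kcal/mol at ωB97X-D/def2-SVP and 10.9 kcal/mol at ωB97M-V/def2-TZVP. How far does each level stand from the one that made the geometries? From B3LYP-D3(BJ)/def2-SVP to M06-2X/6-31G(d)//B3LYP-D3(BJ)/def2-SVP the barrier, counted from the separated molecules, rises by 2.7 kcal/mol; both barriers are in electronic energy in the gas phase. Likewise, from B3LYP-D3(BJ)/def2-SVP to ωB97X-D/def2-SVP//B3LYP-D3(BJ)/def2-SVP the barrier, counted from the separated molecules, rises by 5.0 kcal/mol; both barriers are in electronic energy in the gas phase.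

Last comes the medium: how far does a continuum solvent move the barrier? The barrier, counted from the separated molecules, moves by 0.2 kcal/mol on the way from the gas phase into a conductor-like polarizable continuum model of acetonitrile, at B3LYP-D3(BJ)/def2-SVP, in electronic energy: the two values count as about the same. With the second model of that solvent, the barrier, counted from the separated molecules, moves by 0.2 kcal/mol on the way from the gas phase into the SMD (solvation model based on density) continuum model of acetonitrile, at B3LYP-D3(BJ)/def2-SVP, in electronic energy: the two values count as about the same. With another solvent, the barrier, counted from the separated molecules, moves by 0.1 kcal/mol on the way from the gas phase into a conductor-like polarizable continuum model of toluene, at B3LYP-D3(BJ)/def2-SVP, in electronic energy: the two values count as about the same. With that solvent's second model, the barrier, counted from the separated molecules, moves by 0.0 kcal/mol on the way from the gas phase into the SMD (solvation model based on density) continuum model of toluene, at B3LYP-D3(BJ)/def2-SVP, in electronic energy: the two values count as about the same.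

And where does the step lead? It ends in the closed ring of `C[C@@H]1CC(Cl)=CCS1`. The step has a reaction energy that comes to -36.4 kcal/mol in electronic energy between the minima at the two ends of the path at B3LYP-D3(BJ)/def2-SVP in the gas phase. The same step has a reaction energy that comes to -39.7 kcal/mol in electronic energy between the minima at the two ends of the path at ωB97M-V/def2-TZVP//B3LYP-D3(BJ)/def2-SVP in the gas phase.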